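Which bonds change in the step `C[C:1](=O)[CH2:4][NH:9][NH:6]C>>C/[N:6]=[NH+:9]/[CH2-:4].C[CH:1]=O`, and what does the calculation give for its barrier? At the saddle point the reacting atoms C1, C4, N9, N6 and H6 form a ring of five atoms. The bonds that change in this step: a carbon-hydrogen bond forms, a carbon-carbon bond breaks, a hydrogen-nitrogen bond breaks and a nitrogen-nitrogen single bond becomes a double bond; the members of its class, steps that start from one molecule, drawn from a public data set and recomputed here, share this pattern. The class takes in which changing bonds share an atom and leaves out all else in a structure; in size the members go up to 10 non-hydrogen atoms. The reactant is a single open chain, a ketone joined to a hydrazine unit. C1 is the carbonyl carbon: it bears the oxygen by a double bond and a methyl group, and its third bond goes to the methylene carbon C4. C4 bears two hydrogens and is bonded to N9, which bears one hydrogen. N9 is bonded to N6, and N6 bears a methyl group and H6, the hydrogen that reacts. In the step N6-H6 breaks, C1-H6 forms and C4-C1 breaks, and the one molecule becomes two. N9-N6 rises to a double bond. One product is `C[CH:1]=O`, an aldehyde in which C1 now bears the former H6 in place of C4. The other, `[CH2-:4]/[NH+:9]=[N:6]/C`, holds the new double bond: N9 bears a positive formal charge, C4 a negative formal charge, and N6 bears no hydrogen. Both barriers count from the minimum at the reactant end of the path, at B3LYP-D3(BJ)/def2-SVP in the gas phase, with geometries and harmonic frequencies of that level; in this class one molecule passes through the saddle point. The zero-point energy is the vibrational energy left at absolute zero; the saddle point's share less the starting point's is added to the electronic barrier. For this step the calculation gives 58.7 kcal/mol in electronic energy and 54.8 kcal/mol with zero-point energy: its correction is -3.9 kcal/mol. 51 of this class's steps give a median correction of -5.3 kcal/mol; their middle four fifths span -6.0 kcal/mol to -4.7 kcal/mol; the step told here lies over that range. To estimate a further step of this class, take 5.3 kcal/mol off its electronic barrier and expect to be within 0.7 kcal/mol, as for at least four in five counted steps. Here: 53.4 kcal/mol with the median correction, 54.8 kcal/mol by the calculation: 1.4 kcal/mol apart, outside the margin. With the geometries unchanged, a better level, ωB97M-V/def2-TZVP, gives this step an electronic barrier of 67.2 kcal/mol.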